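`CN(C)C(=O)[C@@:9](C1CC1)([C:6](=[O:8])[O-:1])[N+:3](=O)[O-]`

A: C9 carries four groups as drawn: a dimethylamide group, a cyclopropyl ring, a carboxylate through C6, and a nitro group through N3.

B: Where do the formal charges sit?

A: On the left, O1 bears a negative charge, N3 a positive one, and one of the nitro oxygens a negative one.

B: Now the step itself.

A: `CN(C)C(=O)[C@@:9](C1CC1)([C:6](=[O:8])[O-:1])[N+:3](=O)[O-]>>CN(C)C(=O)[C:9](C1CC1)=[N+:3]([O-])[O-].[C:6](=[O:8])=[O:1]`

B: Which bonds change on that drawing?

A: C6-C9 breaks. O1-C6 rises to a double bond, C9-N3 rises to a double bond, and the double bond from N3 to oxygen drops to a single bond. C6 leaves with O1 and O8 as a neutral molecule. The other fragment keeps N3 positive, with both of its oxygens negative, and C9 now carries three groups.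

B: How is the step classed?

A: As drawn, from left to right, this step is a loss of carbon dioxide from a nitroacetate anion.

B: What shape does the saddle point take?

A: In the calculation it is s-trans, with the oxygen of the non-reacting carbonyl group on C9 on the side of its bond to C9 away from the forming double bond C9-N3.

B: Then the open questions. How high is the barrier? From where is it counted? What do other levels of theory give? And where does the step end?

A: One convention comes ahead of any number: unless the sentence names something else, read every energy as electronic energy at ωB97M-V/def2-TZVP on geometries from B3LYP-D3(BJ)/ma-def2-SVP (with p functions on hydrogen) in a conductor-like polarizable continuum model of water and every barrier as measured from the reactant at its lowest located minimum; the geometries were optimised in that medium too.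

B: Then how high is the saddle point?

A: Computed, it comes out with an 11.4 kcal/mol barrier above the reactant at its lowest located minimum, in electronic energy at ωB97M-V/def2-TZVP//B3LYP-D3(BJ)/ma-def2-SVP (with p functions on hydrogen) in a conductor-like polarizable continuum model of water.

B: And a count from the end of the path itself?

A: That zero gives a 9.9 kcal/mol barrier above the minimum at the reactant end of the path, in electronic energy at ωB97M-V/def2-TZVP//B3LYP-D3(BJ)/ma-def2-SVP (with p functions on hydrogen) in a conductor-like polarizable continuum model of water.

B: Keep the structures and change the functional: what comes out?

A: In the calculation, one set of structures, the saddle point and the minima on both sides as optimised at B3LYP-D3(BJ)/ma-def2-SVP (with p functions on hydrogen), gives a barrier in electronic energy above the reactant at its lowest located minimum in a conductor-like polarizable continuum model of water of 7.3 kcal/mol at B3LYP-D3(BJ)/ma-def2-SVP (with p functions on hydrogen), 5.6 kcal/mol at B3LYP-D3(BJ)/def2-TZVP, 10.2 kcal/mol at M06-2X/def2-TZVP and 11.4 kcal/mol at ωB97M-V/def2-TZVP.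

B: And what does the surrounding medium do to the barrier?

A: Going from the gas phase to a conductor-like polarizable continuum model of dichloromethane at B3LYP-D3(BJ)/ma-def2-SVP (with p functions on hydrogen), both on the geometries optimised in a conductor-like polarizable continuum model of water, in electronic energy, raises the barrier, counted from the reactant at its lowest located minimum, by 3.0 kcal/mol.

B: With the next medium?

A: Going from the gas phase to a conductor-like polarizable continuum model of acetonitrile at B3LYP-D3(BJ)/ma-def2-SVP (with p functions on hydrogen), both on the geometries optimised in a conductor-like polarizable continuum model of water, in electronic energy, raises the barrier, counted from the reactant at its lowest located minimum, by 3.3 kcal/mol.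

B: And the last one?

A: Going from the gas phase to a conductor-like polarizable continuum model of water at B3LYP-D3(BJ)/ma-def2-SVP (with p functions on hydrogen), both on the geometries optimised in a conductor-like polarizable continuum model of water, in electronic energy, raises the barrier, counted from the reactant at its lowest located minimum, by 3.3 kcal/mol.

B: Where does the step lead?

A: The path ends with a reaction energy of -3.7 kcal/mol between the minima at the two ends of the path, in electronic energy at B3LYP-D3(BJ)/ma-def2-SVP (with p functions on hydrogen) in a conductor-like polarizable continuum model of water.

B: And beside it?

A: The step shows a reaction energy of -1.5 kcal/mol between the minima at the two ends of the path, in electronic energy at ωB97M-V/def2-TZVP//B3LYP-D3(BJ)/ma-def2-SVP (with p functions on hydrogen) in a conductor-like polarizable continuum model of water.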